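Bonds to make and bonds to trim, on this drawing: `c1ccc([N+:9](=[CH2:7])[O-:3])cc1.C[C:1]#[CH:5]>>C[C:1]1=[CH:5][O:3][N:9](c2ccccc2)[CH2:7]1`. Two bonds have to be made, C7-C1 and O3-C5, and no bond comes apart outright: C7-N9 drops to a single bond and C1-C5 drops to a double bond. Take the partners one at a time. The nitrone `[CH2:7]=[N+:9]([O-:3])c1ccccc1` has a methylene end, C7, double-bonded to N9, and N9 also carries O3 and a phenyl group. As drawn, N9 bears the formal positive charge and O3 the formal negative charge. The alkyne `[CH:5]#[C:1]C` is propyne: C1 carries the methyl group, C5 carries the hydrogen, and a triple bond joins the two. So the nitrone offers its two ends, C7 and O3, with N9 between them, and the alkyne offers C1 and C5. The drawing fixes which end goes where: C7 bonds to the internal carbon C1, the one with the methyl group, and O3 bonds to the terminal carbon C5, the one with the hydrogen. The product `C[C:1]1=[CH:5][O:3][N:9](c2ccccc2)[CH2:7]1` has a ring of five atoms; walk round it and you meet C1, C5, O3, N9, C7 and then C1 again. C1 keeps its methyl group and has a double bond to C5, and N9 keeps its phenyl group. Neither N9 nor O3 carries a formal charge in the product. Every atom of both partners ends up in that ring compound. At the saddle point the reacting atoms form a ring of five atoms, with C7-C1 and O3-C5 both forming in the same step. How high is the pass up to that saddle point?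

Each number in a solvent rests on single points at the gas-phase geometries, in electronic energy at B3LYP-D3(BJ)/def2-SVP, and is set against the gas phase; the barrier is counted from the complex of the two partners; up to 0.5 kcal/mol counts as about the same. For this ring closure the calculation gives a barrier of 14.5 kcal/mol in the gas phase. With the conductor-like model, acetonitrile raises the barrier by 1.7 kcal/mol; toluene raises it by 0.9 kcal/mol. The methyl group on C1 and the phenyl group on N9 are spectators in this step. With SMD, acetonitrile raises the barrier by 1.4 kcal/mol; toluene raises it by 0.8 kcal/mol. For each solvent the two continuum models, the conductor-like one and SMD, give barriers within 0.5 kcal/mol of each other. Charges are IAO charges. The labelled atoms are C1 and C5 of the alkyne and O3, N9 and C7 of the nitrone; at them C7-C1 and O3-C5 form, C7-N9 drops to a single bond and C1-C5 drops to a double bond. The labelled atoms bear 0.26 e less charge, whatever its sign, at the transition state than at the reactant end of the path. Take 100 steps computed alike whose labelled atoms bear over 0.10 e less charge, signs aside, at the transition state: acetonitrile in the conductor-like model lowers the barrier in 31 of them, leaves it about the same in 36 and raises it in 33; this step is among the 33 with the higher barrier; in SMD acetonitrile raises this step's barrier.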